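`O=[c:4]1[o:5][n:2][c:6]([CH2:7]CC2CCC2)[o:9]1>>O=[C:4]=[O:5].C1CC(C[CH2:7][N:2]=[C:6]=[O:9])C1`

`CC(C)CC[CH2:7][c:6]1[n:2][o:5][c:4](=O)[o:9]1>>CC(C)CC[CH2:7][N:2]=[C:6]=[O:9].O=[C:4]=[O:5]`

Each of the two reactions drawn here, read from left to right, is a loss of carbon dioxide from a dioxazolone to an isocyanate (the Lossen type).

The same five-membered ring stands in the cyclobutyl member and in the isobutyl member, built from two carbons, two oxygens and one nitrogen. C4 carries the exocyclic carbonyl oxygen and is joined to the ring oxygens O5 and O9; O5 is joined to N2, N2 to C6, and C6 to O9. C6 also bears the side chain through its methylene carbon C7. The bond changes are the same in both reactions: C7-N2 forms, while C7-C6, N2-O5 and C4-O9 break. C6-O9 and O5-C4 each rise to a double bond. The side chain continues from C7 to a second, unlabelled methylene carbon, and this carbon bears the one group that is changed: the cyclobutyl group, a ring of four carbons, in the cyclobutyl member, and the open, branched isobutyl group in the isobutyl member. This group stands further off from the reacting atoms: the unlabelled methylene carbon separates it from C7, the chain atom that gains one bond and loses another. C4, O5 and the exocyclic oxygen end up as carbon dioxide. The second product of each member is an isocyanate, with C7 and the rest of the side chain on N2, and N2, C6 and O9 in a row.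

Each structure is optimised at B3LYP-D3(BJ)/def2-SVP, and the harmonic frequencies are computed on it at the same level; the level and the medium stay the same throughout: B3LYP-D3(BJ)/def2-SVP, in the gas phase; no lower barrier is named where the two lie within 1.0 kcal/mol; both members' barriers are counted from the reactant at its lowest located minimum; the free energies are for 298.15 K, each molecule taken as an ideal gas at 1 atm.

In electronic energy, the cyclobutyl member has a barrier of 39.8 kcal/mol and the isobutyl member one of 38.3 kcal/mol; the isobutyl member's is the lower by 1.5 kcal/mol.

In free energy the barrier is 35.1 kcal/mol for the cyclobutyl member and 34.2 kcal/mol for the isobutyl member; the gap, 0.9 kcal/mol, is too close to call.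

The change from electronic energy to free energy moves the cyclobutyl member's barrier by -4.7 kcal/mol and the isobutyl member's by -4.1 kcal/mol; with its sign, as the isobutyl member's barrier less the cyclobutyl member's, the gap reads -1.5 kcal/mol and then -0.9 kcal/mol: a move of 0.6 kcal/mol.

For the 269 pairs counted in this class, which 190 reactions make up, the same change of the kind of energy moves a barrier by 4.3 kcal/mol in the median and a pair's gap by 0.2 kcal/mol, sizes without sign; eight of ten gaps move by 0.5 kcal/mol or less; counted over the 63 pairs whose gap is called in electronic energy: the same order in free energy in 36, the other order in none, too close to call in 27; the count takes in this pair too.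

As for a further pair of this class, the gap in free energy is usually found within 0.5 kcal/mol of the gap in electronic energy; against a gap's 0.2 kcal/mol, a barrier's own median move is 4.3 kcal/mol: twice as much or more; these numbers leave aside how near the harmonic treatment comes to the truth.

Here the gap moves by 0.6 kcal/mol, which is beyond the allowance of 0.5 kcal/mol; and the order that is called in electronic energy cannot be called in free energy.

How often such an estimate holds was counted on some computed cases of the class; for further cases it may hold less often.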